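How high is the barrier when these two molecules react, and what does the transition state look like?

Let us begin with somebody who had to answer blind. The forecaster could see the structures, the bonds that change, the level, the medium and what was being asked. It could see no number from the calculation. So we should look at what it had in front of it, and you can do the same reading yourself.

The step as drawn is `C/[N+:7]([CH2-:9])=[CH:10]\[C:6](C)=[O:8].FC(F)(F)[C:4]#[CH:1]>>C[N:7]1[CH2:9][C:4](C(F)(F)F)=[CH:1][C@@H:10]1[C:6](C)=[O:8]`.

The step drawn here, read from left to right, is a 1,3-dipolar cycloaddition of an azomethine ylide to an alkyne.

Partner A is `[CH2-:9]/[N+:7](C)=[CH:10]/[C:6](C)=[O:8]`, which bears C6, N7, O8, C9 and C10, and partner B is `[CH:1]#[C:4]C(F)(F)F`, which bears C1 and C4.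

Take partner A first. N7 carries a methyl group and is bonded to both C9 and C10. As drawn, N7 has the formal positive charge and C9, a bare methylene end, has the formal negative charge. C10 bears one hydrogen and the acetyl group, whose carbonyl is made of C6 and O8. Now partner B. A triple bond joins C1 and C4, C4 bears the trifluoromethyl group, and C1 bears a hydrogen. The two bonds that form are C10-C1 and C9-C4. The product `C[C:6](=[O:8])[C@H:10]1[CH:1]=[C:4](C(F)(F)F)[CH2:9][N:7]1C` holds a five-membered ring. The transition state in question is s-cis: the carbonyl group on C10 has its oxygen on the same side of its bond to C10 as the double bond C10-N7.

From here the forecaster had to reason. The forecaster reasoned that the trifluoromethyl group would make C1 the more electrophilic alkyne carbon. It argued that the pairing in the product would leave the two forming bonds unequal. The forecaster expected C10-C1 to be somewhat shorter than C9-C4. For the barrier, the forecaster thought that the trifluoromethyl group should lower it, and that the acetyl group should make the ylide less reactive. The forecaster reasoned that the step would be strongly exothermic, so the transition state should be early. Both forming bonds should then still be long. The forecaster guessed one value for the barrier and one for each of the two lengths.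

Now we can go through the calculation, one question at a time, and set each result beside its forecast. Before any energy, a word on what is meant: unless something else is named, an energy here is an enthalpy at ωB97M-V/def2-TZVP on geometries from B3LYP-D3(BJ)/def2-SVP in the gas phase and a barrier is counted from the complex of the two partners.

The height of the climb is the first thing you asked about, and the calculation arrives at a barrier that comes to 4.0 kcal/mol above the complex of the two partners, in enthalpy at ωB97M-V/def2-TZVP//B3LYP-D3(BJ)/def2-SVP in the gas phase. The blind forecast of 12.0 kcal/mol for the barrier in enthalpy above the complex of the two partners at ωB97M-V/def2-TZVP//B3LYP-D3(BJ)/def2-SVP in the gas phase turned out 8.0 kcal/mol too high.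

Over the whole step, next comes a reaction energy that comes to -72.2 kcal/mol between the minima at the two ends of the path, in enthalpy at ωB97M-V/def2-TZVP//B3LYP-D3(BJ)/def2-SVP in the gas phase.

What lies behind the height of the climb? Start with what it costs each partner to take its shape at the transition state. The electronic distortion energy of partner B at B3LYP-D3(BJ)/def2-SVP in the gas phase, 6.6 kcal/mol, is larger than that of partner A, 4.9 kcal/mol. Against that cost stands an electronic interaction energy of -15.9 kcal/mol between the two distorted partners at the transition state at B3LYP-D3(BJ)/def2-SVP in the gas phase.

There are two ways to pair the frontier orbitals of the partners, so we need all four levels. Partner A has the HOMO of partner A at -5.2 eV at B3LYP-D3(BJ)/def2-SVP and the LUMO of partner A at -1.5 eV at B3LYP-D3(BJ)/def2-SVP. Partner B has the HOMO of partner B at -8.9 eV at B3LYP-D3(BJ)/def2-SVP and the LUMO of partner B at -0.3 eV at B3LYP-D3(BJ)/def2-SVP. The gap from the HOMO of partner B to the LUMO of partner A at B3LYP-D3(BJ)/def2-SVP, 7.4 eV, is larger than the gap from the HOMO of partner A to the LUMO of partner B at B3LYP-D3(BJ)/def2-SVP, 4.9 eV.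

The flow of charge is the next thing to look at, and its meaning needs fixing beforehand: charges are IAO charges and bond orders are Wiberg bond orders in the IAO basis, at B3LYP-D3(BJ)/def2-SVP. Partner A has given up 0.16 e of charge at the transition state, and partner B has taken up 0.16 e of charge at the transition state.

Now turn to the geometry of the saddle point, one forming bond at a time. The optimised structure has a C10-C1 distance of 2.52 Å at the transition state. The forecast of 2.25 Å for C10-C1 turned out 0.27 Å too short.

The second forming bond comes in with a C9-C4 distance of 2.41 Å. The forecast of 2.45 Å for C9-C4 turned out 0.04 Å too long, which counts as a hit. But the forecast that C10-C1 would be shorter than C9-C4 did not hold.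

For scale, the path closes with a C10-C1 distance of 1.51 Å at the product end of the path and a C9-C4 distance of 1.51 Å.

Lengths alone leave the electrons out, so bond orders come next. The new bonds carry a bond order of 0.19 for C10-C1 at the transition state and a bond order of 0.21 for C9-C4. Inside partner B, the same structure has a bond order of 2.62 for C1-C4. Inside partner A it has a bond order of 1.43 for C9-N7, a bond order of 1.16 for C10-C6 and a bond order of 1.71 for C6-O8.

What remains is the look of the transition state as a whole. The balance of the two forming bonds comes out as a synchronicity of 0.96 at the transition state, and C9-C4 and C10-C1 are about equally far along at the transition state. The path has a single stage. C10-C1 has covered 19% of the way to its product bond order at the transition state, and C9-C4 has covered 20% of the way to its product bond order. On average the two forming bonds stand at 20% of their change in bond order. The blind forecast that the transition state would be early holds: this is an early transition state.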